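At the reactant end of the path, before any bond has started to change, the step stands as drawn: `[BH3-:3][NH3+:7].CC(C)(C)C[CH:6]=[O:1]>>[BH2:3][NH2:7].CC(C)(C)C[CH2:6][OH:1]`. As drawn, from left to right, this step is a transfer of two hydrogens from an amine borane to a carbonyl group.

What are the two molecules at this end? One is the amine borane, `[BH3-:3][NH3+:7]`: boron B3 and nitrogen N7 are joined by one bond, and each of these atoms carries three hydrogens. As drawn, B3 bears a negative formal charge and N7 a positive one. Two of the six hydrogens are named here after the atoms they start on: H3 sits on B3 and H7 on N7. The other molecule is the aldehyde `CC(C)(C)CC=O`.

What sits on and next to the reacting atoms of the aldehyde? C6 is the carbonyl carbon, joined to O1 by a double bond. Besides O1, C6 carries one hydrogen and a methylene group. That methylene group in turn carries a tert-butyl group, whose central carbon bears three methyl groups. O1 is bonded to C6 alone.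

Which bonds form? Two do, H7-O1 and H3-C6. The hydrogen from nitrogen ends on oxygen, and the hydrogen from boron ends on carbon.

Which bonds break? Two do, H7-N7 and B3-H3. Each of the two named hydrogens thus leaves one heavy atom of the amine borane and arrives at one atom of the carbonyl group.

What happens to the bonds between the heavy atoms? C6-O1 drops to a single bond. B3 and N7 stay joined, and the drawing shows a single line between them at both ends of the path.

What stands at the product end? One product is `[BH2:3][NH2:7]`, in which B3 and N7 each keep two hydrogens and neither atom bears a formal charge. The other is the alcohol `CC(C)(C)C[CH2:6][OH:1]`. In it C6 carries two hydrogens, the former H3 among them, together with the methylene group and O1, and O1 carries the former H7 as a hydroxyl group. The methylene group and the tert-butyl group are drawn the same at both ends.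

How far a bond has come means the share that it has made of its change in Wiberg bond order between the path's two ends; energies are electronic, at B3LYP-D3(BJ)/def2-SVP, in the gas phase, counted from the complex of the two partners. This step's barrier is 12.3 kcal/mol and its reaction energy -14.0 kcal/mol. The saddle point in numbers: H7-O1 1.34 Å (bond order 0.31), H3-C6 1.41 Å (bond order 0.41), H7-N7 1.16 Å (bond order 0.59) and B3-H3 1.36 Å (bond order 0.53).

On the mean the four forming and breaking bonds have come 37% of their way at the saddle point; the 97 steps of its class computed alike show a median of 38%, eight of ten between 35% and 41%: this step lies inside that span. Up to a reaction energy of -15.3 kcal/mol, their median, these steps make up the more downhill half, with saddle points at a median of 38%; the other half at 39%: within a point of each other: in this class the two halves do not part; this step is of the less downhill half. Taken class by class, 87 classes computed alike: the classes' saddle points lie at a median of 27% in the third with the most downhill median reaction energies (-107.9 kcal/mol to -31.5 kcal/mol), 39% in the middle third, 51% in the third at the uphill end (-9.5 kcal/mol to +39.7 kcal/mol); this step's class, at -15.3 kcal/mol, belongs to the middle third; for related steps textbooks know this direction, the more downhill the earlier the saddle point, as the Hammond postulate. A next step of this step's class has 3 points to allow for around the class's median: eight of ten or more of its steps keep within that.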